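In `C=C[N:9]=[N+:7]=[N-:1].Fc1cccc([C:2]#[CH:4])c1>>C=C[n:9]1[n:7][n:1][c:2](-c2cccc(F)c2)[cH:4]1` two bonds have to be made, N9-C4 and N1-C2, and none has to be broken. The chain N9, N7, N1 and the pair C2, C4 stay joined as they are, and the two new bonds close them into a five-membered ring. The reaction `C=C[N:9]=[N+:7]=[N-:1].c1coc([C:2]#[CH:4])n1>>C=C[n:9]1[n:7][n:1][c:2](-c2ncco2)[cH:4]1` makes the same two bonds.

What has been changed, and where does it sit? The molecule `C=C[N:9]=[N+:7]=[N-:1]` is common to both reactions, and only the alkyne differs: `[CH:4]#[C:2]c1cccc(F)c1` in one, `[CH:4]#[C:2]c1ncco1` in the other. The group in question stands on C2, where the 3-fluorophenyl ring of one member replaces the oxazol-2-yl ring of the other. C2 is itself an atom that gains a bond, N1-C2. C4 carries its hydrogen in both members, and the vinyl group on N9 is untouched.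

Does a swap on this carbon reach the barrier? For the energies, the level is ωB97M-V/def2-TZVP//B3LYP-D3(BJ)/def2-SVP in the gas phase, the energies are given in electronic energy and a barrier is counted from the separated molecules, unless something else is named. Between the two alkynes, going from the oxazol-2-yl member to the 3-fluorophenyl member raises the barrier in electronic energy above the separated molecules at ωB97M-V/def2-TZVP//B3LYP-D3(BJ)/def2-SVP in the gas phase by 1.5 kcal/mol, from 20.0 kcal/mol to 21.5 kcal/mol.

Now the two transition states, bond by bond. The bond orders are of Wiberg's kind, in the IAO basis, at B3LYP-D3(BJ)/def2-SVP. The bond to ask about at the outset is N1-C2, the one that forms on the carbon bearing the group, and beside it stands N9-C4, at the far end of the alkyne. Which of the two has come further in each member? At the transition state of the 3-fluorophenyl member, N9-C4 and N1-C2 are about equally far along, and at the transition state of the oxazol-2-yl member, N9-C4 and N1-C2 are about equally far along.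

And from one member to the other, bond for bond? The two members are about the same in the mean share of their change in bond order that the two forming bonds have made, the share of its change in bond order that N9-C4 has made, the share of its change in bond order that N1-C2 has made and the synchronicity, all at the transition state.

Where on the path do the two saddle points stand? The transition state is early in both members.

Where does the step end? Each member arrives at its ring, `C=Cn1cc(-c2cccc(F)c2)nn1` in one case and `C=Cn1cc(-c2ncco2)nn1` in the other, and the reaction energy in electronic energy between the separate, relaxed molecules of the two sides at ωB97M-V/def2-TZVP//B3LYP-D3(BJ)/def2-SVP in the gas phase for the 3-fluorophenyl member, -73.2 kcal/mol, is higher than that for the oxazol-2-yl member, -76.0 kcal/mol.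

How far does the barrier effect hang on the level? A second pair of barriers comes from the geometry's own level, where the barrier in electronic energy above the separated molecules at B3LYP-D3(BJ)/def2-SVP in the gas phase for the oxazol-2-yl member, 14.4 kcal/mol, and that for the 3-fluorophenyl member, 15.2 kcal/mol, are about the same.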